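`COC(OC)[C:2]1=[CH:7][C:3](=O)[C@@H:4]1F`

The bond that has to break is C3-C4, in `COC(OC)[C:2]1=[CH:7][C:3](=O)[C@@H:4]1F>>COC(OC)/[C:2]([CH:7]=[C:3]=O)=[CH:4]\F`. As drawn, from left to right, this step is an electrocyclic ring opening of a cyclobutenone to a vinylketene. Between atoms that start apart, nothing has to form. The drawing shows further changes between atoms already joined: C3-C7 rises to a double bond, C2-C4 rises to a double bond, and C7-C2 drops to a single bond.

Which groups sit at these atoms? The reactant holds a four-membered ring. C3 carries the carbonyl oxygen, C4 carries the fluorine and a hydrogen, C7 carries a hydrogen, and C2 carries the dimethoxymethyl group. The bond that breaks joins the carbonyl carbon to the carbon that bears the fluorine.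

How long is C3-C4 once the path has climbed to the saddle point? The optimised structures have a C3-C4 distance of 1.57 Å at the reactant end of the path and a C3-C4 distance of 2.09 Å at the transition state.

How far has each bond come by then? Here the charges are IAO charges and the bond orders are of Wiberg's kind, in the IAO basis, at B3LYP-D3(BJ)/def2-SVP. The saddle point shows C3-C4 with a bond order of 0.41 at the transition state, and C3-C4 has covered 57% of the way to its product bond order. Where do the ring bonds C3-C7, C2-C4 and C7-C2 stand at that moment? That structure has C3-C7 with a bond order of 1.34, C2-C4 with a bond order of 1.31 and C7-C2 with a bond order of 1.39. Where does the structure lie between reactant and product? The saddle point is central, and the path runs in one stage.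

Does charge gather on either end of the breaking bond? On C3 the calculation has a charge of 0.36 e on C3 at the reactant end of the path and a charge of 0.37 e on C3 at the transition state. On C4 it has a charge of 0.12 e on C4 at the reactant end of the path and a charge of 0.06 e on C4 at the transition state.

How high is the climb to that saddle point? What follows is free energy (harmonic, 1 M) at ωB97M-V/def2-TZVP on geometries from B3LYP-D3(BJ)/def2-SVP in the gas phase, with each barrier counted from the minimum at the reactant end of the path, wherever nothing else is named. Crossing the saddle point costs a 24.6 kcal/mol barrier at ωB97M-V/def2-TZVP//B3LYP-D3(BJ)/def2-SVP in the gas phase, in free energy (harmonic, 1 M), above the minimum at the reactant end of the path. Where does the step end? The path closes with a -2.0 kcal/mol reaction energy at ωB97M-V/def2-TZVP//B3LYP-D3(BJ)/def2-SVP in the gas phase, in free energy (harmonic, 1 M), between the minima at the two ends of the path.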